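`CC(C)(C)C1([S@@H+:3][SiH2-:6])CC1>>CC(C)(C)C1([S:3][SiH3:6])CC1`

`C1CC(C2([S@H+:3][SiH2-:6])CC2)C1>>C1CC(C2([S:3][SiH3:6])CC2)C1`

Read from left to right, both reactions drawn here are of one class: each is a shift of a hydrogen from sulfur to silicon in the Lewis adduct of a silylene with a single thiol molecule, the second half of the insertion into the S-H bond, computed in the gas phase.

What stays the same in the tert-butyl member and the cyclobutyl member is the reacting core: S3 is bonded to H3, to Si6 and to a ring carbon, with a formal positive charge on S3 and a formal negative charge on Si6, which bears two further hydrogens. In both reactions the Si6-H3 bond forms and the S3-H3 bond breaks. Each molecule is built on a cyclopropane ring of three carbons, and the one group that is changed is attached to one of these carbons: a tert-butyl group in the tert-butyl member, and in the cyclobutyl member a cyclobutyl group, a ring of four carbons joined through one of them. That ring carbon is also bonded to S3, which places the changed group next to a reacting atom. In the products, neutral sulfides, S3 is bonded to that ring carbon and to Si6, Si6 carries three hydrogens, the former H3 among them, and neither atom has a formal charge.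

The numbers compared are electronic energies in the gas phase; which barrier is the lower is said only for gaps over 1.0 kcal/mol; the two barriers have the same kind of zero: the reactant at its lowest located minimum; no structure is optimised anew for either level: the geometries are those of B3LYP-D3(BJ)/def2-SVP.

At M06-2X/def2-TZVP the calculation gives 20.8 kcal/mol for the tert-butyl member and 19.5 kcal/mol for the cyclobutyl member: the two lie 1.3 kcal/mol apart, and the cyclobutyl member has the lower barrier.

The tert-butyl member's barrier stands at 21.8 kcal/mol and the cyclobutyl member's at 21.0 kcal/mol at ωB97M-V/def2-TZVP: the two lie 0.8 kcal/mol apart, too close to call.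

The tert-butyl member's barrier moves by +1.0 kcal/mol from M06-2X/def2-TZVP to ωB97M-V/def2-TZVP, the cyclobutyl member's by +1.5 kcal/mol; the gap, the cyclobutyl member's barrier less the tert-butyl member's, goes from -1.3 kcal/mol to -0.8 kcal/mol: a move of 0.5 kcal/mol.

Over 123 counted pairs, made of 117 reactions of this class, the median size of a barrier's move is 1.1 kcal/mol, that of a gap's move 0.1 kcal/mol; 0.3 kcal/mol or less is the move of eight gaps in ten; where the gap is called at M06-2X/def2-TZVP, in 61 pairs, the order holds at ωB97M-V/def2-TZVP in 57, turns in none and is too close to call in 4; this pair is one of those counted.

With a further pair of the class in view, the gap at M06-2X/def2-TZVP carries over to ωB97M-V/def2-TZVP as it is, within 0.3 kcal/mol in eight cases of ten; the barriers themselves move at least twice as far: 1.1 kcal/mol in the median against 0.1 kcal/mol; these numbers leave aside how near either level comes to the truth.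

The gap of this pair moves by 0.5 kcal/mol, which lies beyond the 0.3 kcal/mol that covers eight cases of ten; and the order that is called at M06-2X/def2-TZVP cannot be called at ωB97M-V/def2-TZVP.

How often such an estimate holds was counted on some computed cases of the class; for further cases it may hold less often.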